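Start with what sits on the reacting atoms. The enone `C[C:8](=[CH2:4])[C:6](C)=[O:1]` is a chain of four reacting atoms: the carbonyl oxygen O1, the carbonyl carbon C6 with a methyl group, C8 with another methyl group, and the unsubstituted methylene end C4. Its partner `C1C[CH:7]=[CH:2]O1` is a five-membered ring with one oxygen; C2 is bonded directly to that ring oxygen, and C7 is one atom removed, next to a ring methylene.

The fork lies in which end meets which. On path 1 and path 2 the bonds C4-C7 and O1-C2 form, giving `C[C:8]1=[C:6](C)[O:1][C@H:2]2OCC[C@H:7]2[CH2:4]1`, where C2 carries two oxygens. On path 3 and path 4 the bonds C4-C2 and O1-C7 form, giving `CC1=C(C)O[C@H]2CCO[C@H]2C1`, where each of the two ring-fusion carbons carries one oxygen. In every case the reacting atoms make a ring of six atoms at the transition state. Path 1 and path 3 go by the name endo, path 2 and path 4 by the name exo.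

The forecaster reasoned that the carbonyl group would pull electron density out of the enone, and it reasoned that C4 would be the electrophilic end and O1 the nucleophilic end. In the forecaster's view the ring oxygen should push density onto C7 and leave C2 as the electrophilic carbon. The forecaster expected that joining C4 to C7 and O1 to C2 would pair each end with its proper partner, and it thought that the reversed pairing should have barriers well above. Within each pair the forecaster judged that the endo approach should lie below the exo one, and it thought that this would be the smaller of the two effects.

Before any energy, the convention: energies are given in electronic energy at ωB97M-V/def2-TZVP//B3LYP-D3(BJ)/def2-SVP in the gas phase, unless something else is named, and a barrier is counted from the separated molecules. On the ranking, the blind forecast that the barriers would rise in the order path 1, path 2, path 3 and path 4 holds as far as the calculation tells them apart: in rising order of the barrier in electronic energy above the separated molecules at ωB97M-V/def2-TZVP//B3LYP-D3(BJ)/def2-SVP in the gas phase: path 1, 21.4 kcal/mol; path 2, 23.2 kcal/mol; path 3, 29.2 kcal/mol, and path 4, 29.2 kcal/mol, about the same.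

Now each saddle point in turn, with a note that the charges are IAO charges and the bond orders are of Wiberg's kind, in the IAO basis, at B3LYP-D3(BJ)/def2-SVP. The optimised structure of path 4 has lengths of 2.03 Å for C4-C2 and 2.11 Å for O1-C7 at the transition state of path 4, and the transition state of path 4 is central. Path 2 shows lengths of 2.01 Å for C4-C7 and 2.30 Å for O1-C2 at the transition state of path 2; at the transition state of path 2, O1-C2 is less advanced than C4-C7. Path 1 comes to lengths of 1.97 Å for C4-C7 and 2.35 Å for O1-C2 at the transition state of path 1, and here C4-C7 is further along than O1-C2 at the transition state of path 1. For path 3 the calculation finds lengths of 2.00 Å for C4-C2 and 2.17 Å for O1-C7 at the transition state of path 3, and at the transition state of path 3, C4-C2 is further along than O1-C7.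

As for the verdict between the two paths that share a product, path 1 is favoured over path 2, of the paths computed, and the barrier in electronic energy above the separated molecules at ωB97M-V/def2-TZVP//B3LYP-D3(BJ)/def2-SVP in the gas phase of path 2 lies 1.8 kcal/mol above that of path 1. Against the other way of joining the ends, the barrier in electronic energy above the separated molecules at ωB97M-V/def2-TZVP//B3LYP-D3(BJ)/def2-SVP in the gas phase of path 3 lies 7.8 kcal/mol above that of path 1.

What sets the transition states apart? Look at the carbonyl oxygen: in rising order of the charge on O1 at the transition state: path 1, -0.49 e, and path 2, -0.48 e, about the same; path 3, -0.45 e, and path 4, -0.45 e, about the same. On the ring carbons, path 1 carries -0.19 e on C7 at the transition state of path 1 and 0.15 e on C2, while path 3 carries 0.05 e on C2 at the transition state of path 3 and -0.07 e on C7.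

Does the charge on O1 go along with the barrier here? Among the four paths, in every pair that differs in both, the lower barrier in electronic energy above the separated molecules at ωB97M-V/def2-TZVP//B3LYP-D3(BJ)/def2-SVP in the gas phase goes with the more negative charge on O1 at the transition state; in one further pair the barrier differs though that charge does not.

Now the products, listed in rising order of the reaction energy in electronic energy between the separate, relaxed molecules of the two sides at ωB97M-V/def2-TZVP//B3LYP-D3(BJ)/def2-SVP in the gas phase: path 2, -31.1 kcal/mol, and path 1, -31.0 kcal/mol, about the same; path 3, -26.7 kcal/mol, and path 4, -26.7 kcal/mol, about the same. And does the reaction energy go along with the barrier? Among the four paths, in every pair that differs in both, the lower barrier in electronic energy above the separated molecules at ωB97M-V/def2-TZVP//B3LYP-D3(BJ)/def2-SVP in the gas phase goes with the lower reaction energy between the separate, relaxed molecules of the two sides; in one further pair the barrier differs though the reaction energy does not.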